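What changes at boron, nitrogen and carbon in this step, and how high is its barrier?

Let us read the groups off the drawing: in `COC(=O)C[N+:6]([BH-:7](C)C)=[C:5](C)C>>COC(=O)C[N:6]([B:7](C)C)[CH:5](C)C`, B7 carries two methyl groups and H7, and C5 carries two methyl groups. As drawn, from left to right, this step is a hydride shift from boron to carbon in the Lewis adduct of a borane and an imine. The step starts from the Lewis adduct of the borane and the imine, and the B-N bond stays; the saddle point and the path are computed here for that adduct alone, in the gas phase.

N6 links these two atoms, with a double bond to C5 and a single bond to B7. Its third substituent is a methylene group, and that methylene carbon bears the methyl ester group. In the reactant, N6 carries the formal positive charge and B7 the formal negative charge. Two drawn bonds change at H7: B7-H7 breaks, and H7-C5 forms as a new bond. C5-N6 drops to a single bond. In the product, `COC(=O)C[N:6]([B:7](C)C)[CH:5](C)C`, C5 is a saturated carbon bearing the former H7 beside its two methyl groups, and N6 and B7 are neutral.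

Both barriers start from the reactant at its lowest located minimum; B3LYP-D3(BJ)/def2-SVP, gas phase, is the level of geometries, harmonic frequencies and energies alike; in this class one molecule passes through the saddle point. To the electronic barrier is added the change in zero-point energy, the energy that a molecule's vibrations keep even at absolute zero. This step's barrier is 24.4 kcal/mol in electronic energy and 23.0 kcal/mol with zero-point energy: a correction of -1.4 kcal/mol. With 108 of the class's steps counted the median correction is -1.4 kcal/mol; four in five range from -1.7 kcal/mol to -0.9 kcal/mol; the step told here lies inside that range. Once 1.4 kcal/mol was taken off, the electronic barrier came within the margin, 0.5 kcal/mol, of the barrier with zero-point energy in at least four of five counted steps; estimate a further step likewise. 24.4 kcal/mol less 1.4 kcal/mol leaves 23.0 kcal/mol; computed: 23.0 kcal/mol; the gap, 0.0 kcal/mol, lies inside the margin.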